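I begin with the ring in which the bonds change, five atoms, and I read it off this drawing: `C[N-:3][N+:4]#[C:2]c1cccc(F)c1.C1C[C:1](=[O:7])C1>>C[N:3]1[N:4]=[C:2](c2cccc(F)c2)[O:7][C:1]12CCC2`. As drawn, from left to right, this step is a 1,3-dipolar cycloaddition of a nitrile imine to a carbonyl group. Partner A is `C[N-:3][N+:4]#[C:2]c1cccc(F)c1`, which bears C2, N3 and N4, and partner B is `[O:7]=[C:1]1CCC1`, which bears C1 and O7. I walk round the ring: C2, N4, N3, C1, O7. Two bonds form: C2-O7 and N3-C1. O7-C1 drops to a single bond. C2-N4 is drawn triple on the left and double on the right. N3 carries the formal minus charge and a methyl group. N4 carries the formal plus charge. C2 carries the fluorophenyl group. Partner B holds its carbonyl group in a four-membered ring.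

Three questions stand open. How far has each new bond come at the transition state? Which partner gives electrons to the other? How high is the climb?

I take the geometry now. I go to the saddle point, marked by a single imaginary frequency of 325i cm-1. Its two forming bonds have lengths of 2.10 Å for C2-O7 and 2.16 Å for N3-C1 at the transition state. The product end has a C2-O7 distance of 1.37 Å at the product end of the path and an N3-C1 distance of 1.47 Å.

Distances alone leave me wanting bond orders. For these, the charges are IAO charges and the bond orders are of Wiberg's kind, in the IAO basis, at B3LYP-D3(BJ)/def2-SVP. Counted this way, C2-O7 has covered 23% of the way to its product bond order at the transition state, and N3-C1 has covered 32% of the way to its product bond order. On average the two forming bonds stand at 27% of their change in bond order. This is an early transition state. At this same point I read a bond order of 2.09 for C2-N4 at the transition state, a bond order of 1.58 for O7-C1 and a bond order of 1.35 for N3-N4.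

Do I meet an intermediate on the way? In the calculation, the path runs in one stage, with a synchronicity of 0.84 at the transition state.

Next, the electrons. I compare the two frontier pairings of the partners. The gap from the HOMO of partner A to the LUMO of partner B at B3LYP-D3(BJ)/def2-SVP, 5.2 eV, and the gap from the HOMO of partner B to the LUMO of partner A at B3LYP-D3(BJ)/def2-SVP, 5.2 eV, are about the same. I turn to the charge flow. In the calculation, partner A has given up 0.15 e of charge at the transition state, and partner B has taken up 0.15 e of charge at the transition state. On the atom that receives oxygen, I set C2 with a charge of -0.06 e at the reactant end of the path beside C2 with a charge of 0.18 e at the transition state.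

Now the climb. The setting, unless another is named: electronic energy, ωB97M-V/def2-TZVP//B3LYP-D3(BJ)/def2-SVP, the gas phase, with a barrier measured from the complex of the two partners. The calculation gives a 12.9 kcal/mol barrier above the complex of the two partners, in electronic energy at ωB97M-V/def2-TZVP//B3LYP-D3(BJ)/def2-SVP in the gas phase. Where does the step end? It ends with a -49.9 kcal/mol reaction energy between the minima at the two ends of the path, in electronic energy at ωB97M-V/def2-TZVP//B3LYP-D3(BJ)/def2-SVP in the gas phase.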